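`C1CC1[N+:1](=[CH2:5])[O-:6].FC(F)(F)[C:2]#[CH:7]`

Notes to self on one cycloaddition, bonds before anything else. Two new bonds have to be made: C5-C7 forms and O6-C2 forms. Nothing is broken outright. C5-N1 drops to a single bond, and C7-C2 drops to a double bond. The whole step, labelled, is `C1CC1[N+:1](=[CH2:5])[O-:6].FC(F)(F)[C:2]#[CH:7]>>FC(F)(F)[C:2]1=[CH:7][CH2:5][N:1](C2CC2)[O:6]1`.

Reading the partners as drawn. `C1CC1[N+:1](=[CH2:5])[O-:6]` has a methylene end C5 doubly bonded to N1, which carries a formal positive charge, a cyclopropyl group and the negatively charged O6. `FC(F)(F)[C:2]#[CH:7]` is an alkyne: C7 carries a hydrogen and C2 carries the trifluoromethyl group. The carbon end of the three-atom unit goes to C7, and the oxygen end goes to C2. The product `FC(F)(F)[C:2]1=[CH:7][CH2:5][N:1](C2CC2)[O:6]1` is a five-membered ring in which the trifluoromethyl group stands on the ring carbon next to oxygen, and the cyclopropyl group stays on nitrogen. At the saddle point the reacting atoms form a ring of five atoms.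

The saddle point and the minima on both sides were optimised at B3LYP-D3(BJ)/def2-SVP; every other level in these notes is a single point on those geometries.

Questions to keep open while reading on. How high is the barrier at the level of the geometry? What does each of the other four levels give for the same saddle point? How many kcal/mol lie between each of them and the geometry's own level?

Convention for the energies: what follows is electronic energy at B3LYP-D3(BJ)/def2-SVP in the gas phase wherever nothing else is named, with each barrier counted from the separated molecules.

Barriers, one level after another. The geometry's own level yields a 3.6 kcal/mol barrier in electronic energy above the separated molecules at B3LYP-D3(BJ)/def2-SVP in the gas phase. With the other basis set under the same functional name, I get a 2.8 kcal/mol barrier in electronic energy above the separated molecules at B3LYP-D3(BJ)/6-31G(d)//B3LYP-D3(BJ)/def2-SVP in the gas phase. Next in my list comes a 5.1 kcal/mol barrier in electronic energy above the separated molecules at M06-2X/6-31G(d)//B3LYP-D3(BJ)/def2-SVP in the gas phase. Then there is a 6.1 kcal/mol barrier in electronic energy above the separated molecules at ωB97X-D/def2-SVP//B3LYP-D3(BJ)/def2-SVP in the gas phase. The remaining single point has an 8.9 kcal/mol barrier in electronic energy above the separated molecules at ωB97M-V/def2-TZVP//B3LYP-D3(BJ)/def2-SVP in the gas phase.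

Reaction energies, same order. The calculation gives a -54.3 kcal/mol reaction energy in electronic energy between the separate, relaxed molecules of the two sides at B3LYP-D3(BJ)/def2-SVP in the gas phase. Beside it stands a -56.2 kcal/mol reaction energy in electronic energy between the separate, relaxed molecules of the two sides at B3LYP-D3(BJ)/6-31G(d)//B3LYP-D3(BJ)/def2-SVP in the gas phase. The third entry is a -60.3 kcal/mol reaction energy in electronic energy between the separate, relaxed molecules of the two sides at M06-2X/6-31G(d)//B3LYP-D3(BJ)/def2-SVP in the gas phase. The fourth is a -59.8 kcal/mol reaction energy in electronic energy between the separate, relaxed molecules of the two sides at ωB97X-D/def2-SVP//B3LYP-D3(BJ)/def2-SVP in the gas phase. The fifth is a -55.6 kcal/mol reaction energy in electronic energy between the separate, relaxed molecules of the two sides at ωB97M-V/def2-TZVP//B3LYP-D3(BJ)/def2-SVP in the gas phase.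

Now the shifts against the geometry's own level, again in that order. In electronic energy in the gas phase, the change from B3LYP-D3(BJ)/def2-SVP to B3LYP-D3(BJ)/6-31G(d)//B3LYP-D3(BJ)/def2-SVP moves the barrier, counted from the separated molecules, by 0.8 kcal/mol, which counts as about the same. In electronic energy in the gas phase, the change from B3LYP-D3(BJ)/def2-SVP to M06-2X/6-31G(d)//B3LYP-D3(BJ)/def2-SVP raises the barrier, counted from the separated molecules, by 1.5 kcal/mol. In electronic energy in the gas phase, the change from B3LYP-D3(BJ)/def2-SVP to ωB97X-D/def2-SVP//B3LYP-D3(BJ)/def2-SVP raises the barrier, counted from the separated molecules, by 2.5 kcal/mol. In electronic energy in the gas phase, the change from B3LYP-D3(BJ)/def2-SVP to ωB97M-V/def2-TZVP//B3LYP-D3(BJ)/def2-SVP raises the barrier, counted from the separated molecules, by 5.3 kcal/mol.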